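`[CH:9]#[N+:8][CH2-:3].C1C[C:7](=[O:1])C1>>C1C[C:7]2(C1)[CH:9]=[N:8][CH2:3][O:1]2`

`CC[C:9]#[N+:8][CH2-:3].C1C[C:7](=[O:1])C1>>CC[C:9]1=[N:8][CH2:3][O:1][C:7]12CCC2`

Taken from left to right as drawn, the one reaction is a 1,3-dipolar cycloaddition of a nitrile ylide to a carbonyl group and so is the other.

One group separates the two drawings: the hydrogen member has a hydrogen atom on C9, and the ethyl member has an ethyl group there. On the left-hand side of each reaction stand two molecules. One is the nitrile ylide, the chain C9, N8, C3, with a carbon-nitrogen triple bond, a positive charge on nitrogen and a negative charge on the methylene end. The other is cyclobutanone, a four-membered ring ketone, with C7 as its carbonyl carbon and O1 as its oxygen. On the right-hand side stands one neutral molecule, a five-membered ring that shares one carbon with a four-membered ring. Going round the new ring, one meets C7, C9, N8, C3 and O1. Two bonds form, C9-C7 and C3-O1, and C7-O1 drops to a single bond. The triple bond of the ylide is a double bond on the right-hand side, and both formal charges are gone. The changed group sits directly on C9, an atom whose bonds change, on both sides: on the triple-bonded carbon at the left, and on the ring carbon joined to C7 at the right.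

The reaction energies compared are electronic ones, from the single level B3LYP-D3(BJ)/def2-SVP; which member has the lower, that is the more negative, reaction energy is said only for differences above 1.0 kcal/mol; a reaction energy is, for both members, the difference between the separate, relaxed molecules of the two sides, left-hand side subtracted from right-hand side; the four numbers rest on the structures optimised in the gas phase.

Taken in the gas phase, the reaction energy is -52.2 kcal/mol in the hydrogen member's case and -54.5 kcal/mol in the ethyl member's; the ethyl member's reaction energy is the lower of the two, by 2.3 kcal/mol.

The hydrogen member has a reaction energy of -50.7 kcal/mol in a conductor-like polarizable continuum model of toluene, the ethyl member one of -53.2 kcal/mol; the ethyl member's reaction energy is the lower of the two, by 2.5 kcal/mol.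

The ethyl member's reaction energy less the hydrogen member's equals the energy of an exchange on paper, in which the ethyl member's reaction runs forwards and the hydrogen member's backwards.

From the gas phase to the conductor-like model of toluene, +1.5 kcal/mol is the shift of the hydrogen member's reaction energy and +1.3 kcal/mol that of the ethyl member's; the difference reads -2.3 kcal/mol in the gas phase and -2.5 kcal/mol in the conductor-like model of toluene and so changes by 0.2 kcal/mol.

In this class, where 35 pairs of 33 reactions are counted, signs aside, the median is 1.2 kcal/mol for a reaction energy's shift and 0.1 kcal/mol for a difference's change, and 0.3 kcal/mol bounds the change in eight pairs out of ten; a lower member is named in the gas phase in 25 pairs; in the conductor-like model of toluene that member stays lower in 23, gives way in none, and the call is too close in 2; that count includes this pair.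

Given a further pair from this class, estimate the difference in the conductor-like model of toluene by the one in the gas phase; eight times out of ten the two lie within 0.3 kcal/mol; of the 25 ranked pairs the ranking survives in 23; for a single reaction energy the median shift is 1.2 kcal/mol, two times the difference's 0.1 kcal/mol or more; the accuracy of the continuum model is not what these counts test.

This pair: a change of 0.2 kcal/mol in the difference, within the 0.3 kcal/mol that covers eight pairs in ten; in the gas phase as in the conductor-like model of toluene, the lower reaction energy belongs to the ethyl member.

How often such an estimate holds was counted on some computed cases of the class; for further cases it may hold less often.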